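Bonds to make and break in `[CH:4]#[N+:8][NH-:3].CS[C:2]#[C:7]C>>CS[c:2]1[cH:4][n:8][nH:3][c:7]1C`: C4-C2 and N3-C7 form, and no bond breaks outright. Those two new bonds are the whole list of new connections, so everything else in the step happens between atoms that are already joined.

Start with the three-atom partner, `[CH:4]#[N+:8][NH-:3]`. Its heavy atoms make a chain, C4, N8, N3. C4 carries one hydrogen and a triple bond to N8. N8 bears a formal plus charge and sits in the middle of the chain. N3 carries one hydrogen and a formal minus charge, and a single bond joins it to N8. C4 and N3 are the two ends of the chain, and each end takes one new bond.

The other partner, `CS[C:2]#[C:7]C`, is an alkyne with C2 and C7 joined by the triple bond. C2 holds the methylthio group through sulfur, and C7 holds a methyl group. So the pairing as drawn is this: C4 goes to the sulfur-bearing carbon C2, and N3 goes to the methyl-bearing carbon C7.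

Now the product, `CS[c:2]1[cH:4][n:8][nH:3][c:7]1C`. It is a ring of five atoms, running C2, C4, N8, N3, C7 and back to C2, with the two nitrogens side by side. C4 and N3 each still carry their hydrogen, N8 carries none, and the methylthio and methyl groups stand on neighbouring ring carbons. The formal plus and minus of the three-atom partner are gone as drawn, and the product is a neutral molecule.

Between these structures lies the saddle point, where the reacting atoms form a ring of five atoms. How high is it?

Energies are electronic, at B3LYP-D3(BJ)/def2-SVP; the barrier is counted from the complex of the two partners; each number in a solvent rests on single points at the gas-phase geometries and is set against the gas phase; 0.5 kcal/mol or less counts as about the same.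

This step has a barrier of 12.6 kcal/mol in the gas phase.

With the conductor-like model, acetonitrile raises the barrier by 0.4 kcal/mol; toluene raises it by 0.2 kcal/mol: both count as about the same as in the gas phase.

With SMD, acetonitrile lowers the barrier by 0.3 kcal/mol; toluene lowers it by 0.1 kcal/mol: both count as about the same as in the gas phase.

Between the conductor-like model and SMD the barrier differs most for acetonitrile: by 0.7 kcal/mol, SMD's being the lower.

The charges are IAO charges.

The labelled atoms are C4, N8 and N3 of the three-atom partner and C2 and C7 of the alkyne: C4-C2 and N3-C7 form at them, and C4-N8, C2-C7 and N8-N3 end up as ring bonds of the product.

At the transition state the labelled atoms bear 0.23 e less charge, signs aside, than at the reactant end of the path.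

Take 100 steps computed alike whose labelled atoms bear over 0.10 e less charge, signs aside, at the transition state: acetonitrile in the conductor-like model lowers the barrier in 31 of them, leaves it about the same in 36 and raises it in 33; this step is among the 36 with about the same barrier; in SMD acetonitrile leaves this step's barrier about the same.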